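`C[c:9]1[n:10][n:5][cH:11][n:2][n:1]1.[CH2:3]=[CH2:7]>>C[C@@:9]12[N:10]=[N:5][C@@H:11]([N:2]=[N:1]1)[CH2:7][CH2:3]2`

`C[c:9]1[n:10][n:5][cH:11][n:2][n:1]1.FC(F)(F)[CH:3]=[CH2:7]>>C[C@@:9]12[N:10]=[N:5][C@@H:11]([N:2]=[N:1]1)[CH2:7][C@@H:3]2C(F)(F)F`

One class holds both reactions shown: taken from left to right as drawn, either one is a Diels-Alder reaction of an azine with an alkene or allene.

Both the hydrogen member and the trifluoromethyl member start from the same six-membered ring of four nitrogens and two carbons, with a methyl group on C9 and a hydrogen on C11. On the left-hand side of each reaction, that ring stands beside an alkene whose double bond joins C3 and C7: ethene in the hydrogen member, a substituted ethene in the trifluoromethyl member. The right-hand side of each is a single bicyclic molecule with C9 and C11 as its bridgeheads. For both reactions the account of bonds is the same. Two bonds form, C9-C3 and C11-C7, so C3 and C7 now make a two-carbon bridge across the old ring. C3-C7 drops to a single bond. C9-N1, C9-N10, N2-C11 and N5-C11 each drop to a single bond, while N1-N2 and N10-N5 each rise to a double bond. The one group that is changed is the group on C3: a hydrogen in the hydrogen member, a trifluoromethyl group in the trifluoromethyl member. On the left-hand side that group is on an alkene carbon, directly on an atom whose bonds change. On the right-hand side it is still on C3, now directly bonded to bridgehead C9.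

Reaction energies are ranked with their signs, the more negative being the lower, and not ranked at 1.0 kcal/mol or less apart; both reaction energies are defined alike: the difference between the separate, relaxed molecules of the two sides, with the left-hand side subtracted; the reaction energies compared are electronic ones, for the gas phase; the four numbers rest on the structures optimised at B3LYP-D3(BJ)/def2-SVP.

For the reaction energy at B3LYP-D3(BJ)/def2-SVP the calculation returns -24.9 kcal/mol for the hydrogen member and -22.8 kcal/mol for the trifluoromethyl member: the hydrogen member is lower in reaction energy by 2.1 kcal/mol.

The hydrogen member's reaction energy at B3LYP-D3(BJ)/def2-TZVP amounts to -20.2 kcal/mol, the trifluoromethyl member's to -15.9 kcal/mol; the two differ by 4.3 kcal/mol, with the hydrogen member the lower.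

The difference, the trifluoromethyl member's reaction energy less the hydrogen member's, is what a formal exchange would cost or give: the trifluoromethyl member's reaction forwards together with the hydrogen member's backwards.

Between B3LYP-D3(BJ)/def2-SVP and B3LYP-D3(BJ)/def2-TZVP the shifts in reaction energy are +4.7 kcal/mol for the hydrogen member, +6.9 kcal/mol for the trifluoromethyl member; the difference between the two changes by 2.2 kcal/mol, from +2.1 kcal/mol to +4.3 kcal/mol.

In this class, where 319 pairs of 277 reactions are counted, the median shift of a reaction energy is 5.9 kcal/mol in size, the median change of a difference 0.6 kcal/mol; eight in ten differences change by 1.2 kcal/mol or less; a lower member can be named at B3LYP-D3(BJ)/def2-SVP in 233 pairs: at B3LYP-D3(BJ)/def2-TZVP the same member is lower in 206, the other in none, and the call is too close in 27; the pairs counted for the class include this pair.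

Given a further pair from this class, the difference at B3LYP-D3(BJ)/def2-TZVP can be put equal to the one at B3LYP-D3(BJ)/def2-SVP, a rule that is off by 1.2 kcal/mol or less eight times out of ten; the lower member stays the lower in 206 of 233 pairs that can be ranked; for a single reaction energy the median shift is 5.9 kcal/mol: at least twice a difference's 0.6 kcal/mol; agreement between the two settings is counted; the accuracy of either level is a separate matter.

This pair: a change of 2.2 kcal/mol in the difference, outside the 1.2 kcal/mol that covers eight pairs in ten; and the hydrogen member keeps the lower reaction energy from B3LYP-D3(BJ)/def2-SVP to B3LYP-D3(BJ)/def2-TZVP.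

How often such an estimate holds was counted on some computed cases of the class; for further cases it may hold less often.

With the geometries unchanged, a better level, ωB97M-V/def2-TZVP, gives reaction energies of -27.8 kcal/mol for the hydrogen member and -25.1 kcal/mol for the trifluoromethyl member.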